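At the reactant end of the path, before any bond has started to change, there is one molecule, and the reaction as drawn takes it to two: `C[S@@:8](=[O:6])[C@:2](C)(c1ccccc1)[CH3:4]>>C[S:8][OH:6].C[C:2](c1ccccc1)=[CH2:4]`. As drawn, from left to right, this step is a sulfoxide syn elimination.

The reactant is the sulfoxide `C[S@@](=O)C(C)(C)c1ccccc1`. Its sulfur atom S8 carries the oxygen O6, a methyl group and the carbon C2, and the drawing gives S8 a defined configuration. C2 carries four groups and no hydrogen: S8, a phenyl group and two methyl groups. One of those methyl carbons is C4, and one of the three hydrogens on C4 is H4.

Read along the bonds of the reactant, the reacting atoms stand in an unbroken chain: O6 on S8, S8 on C2, C2 on C4, C4 on H4. The two ends of that chain, O6 and H4, are the atoms that become bonded to each other. Next to the chain stand the methyl group on S8, and the phenyl group and the second methyl group on C2; no bond to any of these three groups changes as drawn. O6 bears no other group, and C4 bears nothing beyond its hydrogens and C2.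

One bond forms and two break, and two more bonds change their order. H4-C4 breaks and H4-O6 forms, so H4 passes from carbon to oxygen. C2-S8 breaks, so the sulfur part and the carbon part of the reactant come apart as two molecules. C4-C2 rises to a double bond, and S8-O6 drops to a single bond.

The sulfur part is `C[S:8][OH:6]`. In it S8 keeps its methyl group and stays attached to O6, O6 now carries the former H4, and S8 has no bond to C2 and no defined configuration as drawn. The carbon part is the alkene `[CH2:4]=[C:2](C)c1ccccc1`. In it C2 keeps the phenyl group and the second methyl group, and C4, which has given up H4, is a methylene end with two hydrogens.

Counted from the minimum at the reactant end of the path, the energies are electronic, at B3LYP-D3(BJ)/def2-SVP in the gas phase; how far a bond has come is measured by the share made of its change in Wiberg bond order from end to end of the path. 19.6 kcal/mol up to the saddle point, +1.7 kcal/mol from end to end of the path. At the saddle point H4-O6 measures 1.32 Å (bond order 0.37), H4-C4 measures 1.29 Å (bond order 0.52) and C2-S8 measures 2.61 Å (bond order 0.29).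

At the saddle point the three forming and breaking bonds have come 52% of their way on the mean; its class, 67 steps computed alike, has a median of 50%, with eight of ten from 49% to 52%: this step lies at the upper edge of that span, within a point of its end. These steps split at their median reaction energy, +1.4 kcal/mol: the half with the lower reaction energies has its saddle points at a median of 50%, the other half at 51%: within a point of each other: in this class the two halves do not part; this step is of the half with the higher reaction energies. Three classes computed alike, in the order of their median reaction energies, each with that median and with the median of how far the bonds have come at its saddle points: 94 steps of the kind a 1,3-dipolar cycloaddition of a nitrile ylide to an alkyne: -88.7 kcal/mol, 18%; 498 steps of the kind a 1,3-dipolar cycloaddition of a sulfine (a thiocarbonyl oxide) to an alkene: -32.0 kcal/mol, 37%; this step's own class, 67 steps: +1.4 kcal/mol, 50%. On a next step of this step's class allow for 2 points to either side of the class's median: eight of ten or more of its steps lie within that. The def2-SVP basis is too small for the bonds of oxidised sulfur. On the same geometries the more reliable ωB97M-V/def2-TZVP gives this step a barrier of 34.3 kcal/mol and a reaction energy of +10.5 kcal/mol. At ωB97M-V/def2-TZVP the median reaction energy for this step's class would be about +10 kcal/mol in place of +1.4 kcal/mol. At ωB97M-V/def2-TZVP the median reaction energy for the 1,3-dipolar cycloaddition of a sulfine to an alkene would be about -28 kcal/mol in place of -32.0 kcal/mol.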